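`FC(F)[C:4]#[N+:7][S-:1].N#CC/[N:6]=[CH:8]/c1ccccc1`

The bonds to make and break lie at four labelled atoms, C4 and S1 on one molecule, N6 and C8 on the other: `FC(F)[C:4]#[N+:7][S-:1].N#CC/[N:6]=[CH:8]/c1ccccc1>>N#CC[N:6]1[C:4](C(F)F)=[N:7][S:1][C@H:8]1c1ccccc1`.

The step drawn here, read from left to right, is a 1,3-dipolar cycloaddition of a nitrile sulfide to an imine.

On the left, the nitrile sulfide is a chain of three atoms, C4, N7 and S1. C4 is triple-bonded to N7, N7 carries a formal plus charge, and S1 at the other end carries a formal minus charge and has no further atom attached. C4 also bears a difluoromethyl group, a carbon with two fluorines and one hydrogen. The imine has a double bond between N6 and C8. N6 carries a cyanomethyl group, a methylene with a cyano group on it, and C8 carries one hydrogen and a phenyl ring.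

On the right stands a single molecule built on a five-membered ring of S1, C8, N6, C4 and N7: one sulfur, two nitrogens and two carbons. C4-N6 is a new bond, joining the carbon end of the nitrile sulfide to the imine nitrogen. S1-C8 is a new bond as well, joining the sulfur end to the imine carbon. No bond drawn on the left is gone on the right. C4-N7, triple on the left, is the one double bond of the ring, and N6-C8 drops to a single bond. Both formal charges are gone. N6 has three carbons around it: C4, C8 and the methylene of the cyanomethyl group. C8 is a stereocentre, drawn with one configuration, and holds S1, N6, the phenyl ring and its hydrogen.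

Only the level of the energy changes: the geometries are those of B3LYP-D3(BJ)/def2-SVP; electronic energies in the gas phase are used throughout; by reaction energy is meant the difference between the separate, relaxed molecules of the two sides.

This step's reaction energy is -47.4 kcal/mol at B3LYP-D3(BJ)/def2-SVP and -41.2 kcal/mol at B3LYP-D3(BJ)/def2-TZVP; the shift is +6.2 kcal/mol.

Within the class, over 69 counted steps, the shift has a median of +5.1 kcal/mol, eight of ten from +3.6 kcal/mol to +6.6 kcal/mol; among those counted, this step lies inside that span.

Given a further step of the class, add 5.1 kcal/mol to the value at B3LYP-D3(BJ)/def2-SVP, and the result estimates its reaction energy at B3LYP-D3(BJ)/def2-TZVP; the margin is 1.5 kcal/mol, as far as that span reaches from the median; it is the shift's spread that the margin measures: how near either level comes to the true value is another matter.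

For this step the rule yields -47.4 kcal/mol plus 5.1 kcal/mol, that is -42.3 kcal/mol; the value computed at B3LYP-D3(BJ)/def2-TZVP is -41.2 kcal/mol, a gap of 1.1 kcal/mol, inside the margin. B3LYP-D3(BJ)/def2-TZVP puts this step's reaction energy too high: on the same geometries ωB97M-V/def2-TZVP gives -52.6 kcal/mol.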